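`O=c1o[cH:9][c:7](C(F)(F)F)[cH:5][cH:4]1.[CH:2]#[CH:3]>>O=C1O[C@@H:9]2[C:7](C(F)(F)F)=[CH:5][C@H:4]1[CH:2]=[CH:3]2`

`O=c1o[cH:9][c:7](C(F)(F)F)[cH:5][cH:4]1.COB(OC)[C:3]#[CH:2]>>COB(OC)[C:3]1=[CH:2][C@@H:4]2C(=O)O[C@H:9]1[C:7](C(F)(F)F)=[CH:5]2`

Taken from left to right as drawn, each of the two reactions is a Diels-Alder reaction of a 2-pyrone with an alkyne.

One group separates the two reactions: C3 of the alkyne carries a hydrogen in the hydrogen member and a dimethoxyboryl group in the dimethoxyboryl member. In each member the left-hand side holds two separate molecules: the pyrone, with its trifluoromethyl group on C7, and the alkyne, with C2 and C3 as its triple-bonded carbons and a hydrogen on C2. The right-hand side holds one bridged lactone. Both members form the same two new bonds, C4-C2 and C9-C3. As drawn, no pair of atoms loses its connection. C2-C3, a triple bond on the left, is a double bond on the right. C4-C5 drops to a single bond, C7-C9 drops to a single bond, and C5-C7 rises to a double bond. On the right, C4 and C9 are bridgeheads, linked by three bridges of two atoms each: C5 and C7, C2 and C3, and the ester carbon with the ring oxygen. The changed group stands on a reacting atom on both sides. On the left, the boron of the dimethoxyboryl member is bonded to C3, one end of the triple bond. On the right, it is bonded to that same C3, now a double-bonded carbon with bridgehead C9 as its new neighbour. The hydrogen of the hydrogen member occupies the same place.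

The four numbers rest on the structures optimised at B3LYP-D3(BJ)/def2-SVP, on which the harmonic frequencies are computed at the same level; what is compared throughout is the reaction energy at B3LYP-D3(BJ)/def2-SVP in the gas phase; which member has the lower, that is the more negative, reaction energy is said only for differences above 1.0 kcal/mol; both reaction energies are defined alike: the difference between the separate, relaxed molecules of the two sides, with the left-hand side subtracted; zero-point correction means adding, for each molecule, the energy that its harmonic vibrations keep at absolute zero.

For the reaction energy in electronic energy the calculation returns -39.7 kcal/mol for the hydrogen member and -35.6 kcal/mol for the dimethoxyboryl member: the hydrogen member is lower in reaction energy by 4.1 kcal/mol.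

In the zero-point-corrected energy the reaction energy of the hydrogen member is -34.6 kcal/mol and that of the dimethoxyboryl member -31.1 kcal/mol: the hydrogen member is lower in reaction energy by 3.5 kcal/mol.

The difference, the dimethoxyboryl member's reaction energy less the hydrogen member's, is what a formal exchange would cost or give: the dimethoxyboryl member's reaction forwards together with the hydrogen member's backwards.

From electronic energy to the zero-point-corrected energy, +5.1 kcal/mol is the shift of the hydrogen member's reaction energy and +4.5 kcal/mol that of the dimethoxyboryl member's; that takes the difference from +4.1 kcal/mol to +3.5 kcal/mol: a change of 0.6 kcal/mol.

The count for this class covers 550 pairs built from 320 reactions: a pair's difference changes by a median of 0.2 kcal/mol, against 4.2 kcal/mol for a reaction energy alone, both as sizes; in eight pairs out of ten the change is 0.6 kcal/mol or less; ranking is possible in electronic energy for 430 pairs: in the zero-point-corrected energy the ranking comes out the same in 407, opposite in none, too close to call in 23; the pairs counted for the class include this pair.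

Given a further pair from this class, the difference in electronic energy serves as the estimate in the zero-point-corrected energy, to within 0.6 kcal/mol eight times out of ten; in 407 of the 430 ranked pairs the lower member stays the same; for a single reaction energy the median shift is 4.2 kcal/mol: at least twice a difference's 0.2 kcal/mol; what is measured is the change of the kind of energy, not the error of the harmonic treatment.

For this pair the rule is off by 0.6 kcal/mol, a miss within the 0.6 kcal/mol that covers eight pairs in ten; in electronic energy as in the zero-point-corrected energy, the lower reaction energy belongs to the hydrogen member.

How often such an estimate holds was counted on some computed cases of the class; for further cases it may hold less often.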